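Student: How high is the barrier when this azide meets this alkyne, and what does the transition state look like?

Tutor: Let us begin with what a forecaster could see, and what it could not. It could see the structures and the bonds that change, and it could see no number of the calculation. The drawing in front of it is `CS(=O)(=O)[N:4]=[N+:6]=[N-:9].C[C:7]#[C:3]c1ncco1>>CS(=O)(=O)[n:4]1[n:6][n:9][c:3](-c2ncco2)[c:7]1C`. As drawn, from left to right, this step is a 1,3-dipolar cycloaddition of an azide to an alkyne. Partner A is `CS(=O)(=O)[N:4]=[N+:6]=[N-:9]`, which bears N4, N6 and N9, and partner B is `C[C:7]#[C:3]c1ncco1`, which bears C3 and C7.

Go through the drawing atom by atom. N4 carries the sulfonyl group, and N9 is the terminal nitrogen of the chain. C7 and C3 are joined by the triple bond. C7 carries a methyl group, and C3 carries the oxazole ring through the ring carbon that stands between its nitrogen and its oxygen. Two bonds form, N4-C7 and N9-C3. The product holds a new ring of five atoms, three nitrogens and two carbons.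

Three questions lie ahead: the barrier, the distances and the position along the path. Let me give you the forecast as reasoning, and the figures only behind it.

The forecaster reasoned that both new bonds would form in one transition state. It expected the barrier to depend on how far the alkyne must bend to reach the ring. It thought the sulfonyl group would make partner A strongly electron-poor, and it thought that this would pull the barrier down. The forecaster expected an alkyne with a group on each carbon to react more slowly than a terminal one. It expected the methyl group beside the sulfonylated nitrogen to add to that cost. The forecaster concluded on one figure for the barrier from that balance.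

On the distances, the forecaster expected N9-C3 to be the shorter contact and N4-C7 the longer one. It reasoned that the terminal nitrogen should be the more reactive end, and that C3 should be the more polarisable site. The forecaster judged that a strongly exothermic closure should leave the transition state central.

Now to the calculation. The level is PBE0-D3(BJ)/def2-TZVP//B3LYP-D3(BJ)/def2-SVP in the gas phase, the energies are given in electronic energy and a barrier is counted from the complex of the two partners, unless something else is named. The path has a single stage.

The frontier orbitals are a good place to start. Partner B has the HOMO of partner B at -6.4 eV at B3LYP-D3(BJ)/def2-SVP, and partner A has the LUMO of partner A at -2.1 eV at B3LYP-D3(BJ)/def2-SVP. The opposite pairing brings the HOMO of partner A at -8.2 eV at B3LYP-D3(BJ)/def2-SVP and the LUMO of partner B at -1.0 eV at B3LYP-D3(BJ)/def2-SVP. The gap from the HOMO of partner A to the LUMO of partner B at B3LYP-D3(BJ)/def2-SVP, 7.2 eV, is larger than the gap from the HOMO of partner B to the LUMO of partner A at B3LYP-D3(BJ)/def2-SVP, 4.3 eV.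

How far does a continuum around the molecules move the climb? At B3LYP-D3(BJ)/def2-SVP, in electronic energy, a conductor-like polarizable continuum model of acetonitrile in place of the gas phase raises the barrier, counted from the complex of the two partners, by 1.3 kcal/mol. At B3LYP-D3(BJ)/def2-SVP, in electronic energy, the SMD (solvation model based on density) continuum model of toluene in place of the gas phase moves the barrier, counted from the complex of the two partners, by 0.1 kcal/mol: the two values count as about the same.

Now the height of the barrier itself. Level after level on the same structures (the saddle point and the minima on both sides, from B3LYP-D3(BJ)/def2-SVP), the barrier in electronic energy above the complex of the two partners in the gas phase reads 21.5 kcal/mol at B3LYP-D3(BJ)/def2-SVP, 21.7 kcal/mol at B3LYP/6-31G(d), 21.1 kcal/mol at PBE0-D3(BJ)/def2-SVP, 24.6 kcal/mol at ωB97X-D/def2-SVP and 22.5 kcal/mol at PBE0-D3(BJ)/def2-TZVP. The blind forecast of 26.0 kcal/mol for the barrier in electronic energy above the complex of the two partners at PBE0-D3(BJ)/def2-TZVP//B3LYP-D3(BJ)/def2-SVP in the gas phase came out 3.5 kcal/mol too high. The whole step comes with a -64.9 kcal/mol reaction energy at PBE0-D3(BJ)/def2-TZVP//B3LYP-D3(BJ)/def2-SVP in the gas phase, in electronic energy, between the minima at the two ends of the path.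

What does the saddle point look like? For N4-C7, the optimised structure has an N4-C7 distance of 2.26 Å at the transition state. The forecast of 2.27 Å for N4-C7 came out 0.01 Å too long, which counts as a hit. The other new bond has an N9-C3 distance of 2.16 Å. The forecast of 2.14 Å for N9-C3 came out 0.02 Å too short, which counts as a hit. The finished ring has an N4-C7 distance of 1.37 Å at the product end of the path and an N9-C3 distance of 1.37 Å.

That leaves the position along the path. Bond orders are Wiberg bond orders in the IAO basis and charges are IAO charges, at B3LYP-D3(BJ)/def2-SVP. The two new bonds carry a bond order of 0.23 for N4-C7 at the transition state and a bond order of 0.30 for N9-C3. The bonds already present in the partners show a bond order of 1.39 for N4-N6, a bond order of 2.17 for N6-N9 and a bond order of 2.37 for C7-C3.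

How far have the new bonds come? N4-C7 stands at 19% of its change in bond order, and N9-C3 stands at 23% of its change in bond order. The two forming bonds have made 21% of their change in bond order on average. As for the look of the saddle point, the blind forecast that the transition state would be central does not hold: the transition state is early.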